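`CC(C)(C)[C:6]1=[C:3](C(F)F)[C:7](=[O:2])[C:5](=[O:10])[O:4]1>>CC(C)(C)[C:6]([C:3](C(F)F)=[C:7]=[O:2])=[O:4].[C-:5]#[O+:10]`

`CC(=O)[C:3]1=[C:6](C(C)(C)C)[O:4][C:5](=[O:10])[C:7]1=[O:2]>>CC(=O)[C:3]([C:6](C(C)(C)C)=[O:4])=[C:7]=[O:2].[C-:5]#[O+:10]`

The two reactions drawn here belong to one class: read from left to right, each is a loss of carbon monoxide from a furan-2,3-dione to an alpha-oxoketene.

The one change between the two structures is the group on C3: a difluoromethyl group in the difluoromethyl member, an acetyl group in the acetyl member. Each reactant is a five-membered ring of four carbons and one oxygen. Going round it from the ring oxygen O4, C5 carries the carbonyl oxygen O10, C7 carries the carbonyl oxygen O2, C3 carries the varied group, and C6, joined by a double bond to C3 and closing the ring back to O4, carries a tert-butyl group. In both members O4-C5 and C5-C7 break, and no bond forms between atoms that were apart. C5 leaves the ring with O10 attached. The remaining chain runs O4, C6, C3, C7, O2: O4-C6 rises to a double bond, C3-C6 drops to a single bond, and C7-C3 rises to a double bond; in the leaving fragment, C5-O10 rises to a triple bond. The varied group sits on C3, which keeps its three neighbours and is bonded directly to C7, an atom that loses a bond. The products are carbon monoxide, formed from C5 and O10, and an open-chain alpha-oxoketene, in which C3 bears the varied group, the ketene carbon C7 with O2, and the carbonyl carbon C6, which carries the tert-butyl group.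

The two barriers have one kind of zero: the reactant at its lowest located minimum; two barriers that lie 1.0 kcal/mol or less apart count as too close to call; each structure is optimised at B3LYP-D3(BJ)/def2-SVP, and the harmonic frequencies are computed on it at the same level; every barrier below is computed at B3LYP-D3(BJ)/def2-SVP in the gas phase; the zero-point-corrected energy is the electronic energy plus the zero-point energy of the harmonic vibrations.

In electronic energy, the difluoromethyl member has a barrier of 34.4 kcal/mol and the acetyl member one of 33.2 kcal/mol; the gap is 1.2 kcal/mol, and the lower barrier is the acetyl member's.

The difluoromethyl member comes to a barrier of 31.6 kcal/mol in the zero-point-corrected energy, the acetyl member to one of 30.4 kcal/mol; between the two lies a gap of 1.2 kcal/mol, the acetyl member being the lower.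

Between electronic energy and the zero-point-corrected energy the two barriers move by -2.8 kcal/mol (the difluoromethyl member) and -2.8 kcal/mol (the acetyl member): taken as the acetyl member's barrier less the difluoromethyl member's, the gap is -1.2 kcal/mol before the change and after, no move to the tenth.

With 345 pairs of 238 reactions of this class counted, the same change of the kind of energy moves a barrier by 2.8 kcal/mol in the median and a pair's gap by 0.1 kcal/mol, sizes without sign; eight of ten gaps move by 0.2 kcal/mol or less; among the 196 pairs with a called gap in electronic energy the order is the same in the zero-point-corrected energy for 191, the other way round for none and too close to call for 5; the count holds this pair too.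

When a further pair of the class is taken up, the estimate of the gap in the zero-point-corrected energy is the gap in electronic energy, to within 0.2 kcal/mol in eight cases of ten; the barriers themselves move at least twice as far: 2.8 kcal/mol in the median against 0.1 kcal/mol; none of these numbers says how accurate the harmonic treatment is.

The gap of this pair moves by 0.0 kcal/mol, which lies within the 0.2 kcal/mol of eight in ten; and the order stands: the lower barrier is the acetyl member's in electronic energy and in the zero-point-corrected energy.

How often such an estimate holds was counted on some computed cases of the class; for further cases it may hold less often.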